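The groups at the reacting atoms can be read straight off the drawing: `O=C(C(F)(F)F)[C:3]1=[CH:2][CH:5]=[CH:8][CH2:11][CH2:6]1.[CH2:4]=[CH2:13]>>O=C(C(F)(F)F)[c:3]1[cH:2][cH:5][cH:8][cH:11][cH:6]1.[CH3:4][CH3:13]`. The step drawn here, read from left to right, is a transfer of two hydrogens from a dihydroarene to an alkene, drawn as one step. The dihydroarene is a six-membered carbon ring with a trifluoroacetyl group on C3: the ketone carbon is bonded to C3 on one side and carries the trifluoromethyl group on the other. C3 is double-bonded to C2, C5 is double-bonded to C8, and C2-C5 is the single bond between them, so the ring holds a conjugated diene with the ketone at one end. C3 bears no hydrogen. The two remaining ring positions, C11 and C6, are neighbouring methylene carbons. C6 is bonded to C3, right next to the carbon with the ketone on it, and C11 is bonded to C8, at the other end of the diene. H11 is on C11 and H6 is on C6, and each of these carbons has a second hydrogen that stays put. The other molecule is ethylene, with C4 and C13 as two methylene ends joined by a double bond and nothing on them but hydrogen.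

H11-C11 and C6-H6 break. H11-C4 forms on one end of the ethylene and H6-C13 forms on the other, and C4-C13 drops to a single bond. In the ring, C11-C6, C11-C8, C6-C3 and C2-C5, all drawn single in the reactant, gain double-bond character, while C3-C2 and C5-C8, drawn double there, become bonds of the new ring. No bond to the carbonyl oxygen or to the fluorines changes. What is new is a benzene ring that carries the trifluoroacetyl group on C3, and ethane, in which C4 and C13 each bear three hydrogens.

On geometries from B3LYP-D3(BJ)/def2-SVP throughout: electronic energies in the gas phase, with barriers from the separated molecules. The barrier of this step: 27.4 kcal/mol at B3LYP/def2-SVP; 22.1 kcal/mol at B3LYP-D3(BJ)/def2-SVP; the move, -5.3 kcal/mol. In its class, 33 steps computed alike, the same change comes to -8.2 kcal/mol in the median and to between -10.6 kcal/mol and -5.1 kcal/mol in eight of ten: this step lies inside that span. What to allow for on a next step of this class computed alike: 3.1 kcal/mol around the barrier at B3LYP/def2-SVP with the class's median added, as in eight of ten or more of these steps. For this step too the sum came within the allowance: 19.2 kcal/mol, 2.9 kcal/mol from its barrier at B3LYP-D3(BJ)/def2-SVP; with nothing added the two barriers lie 5.3 kcal/mol apart; this step is itself among the 33 steps counted. On the same geometries the more reliable ωB97M-V/def2-TZVP gives this step a barrier of 33.3 kcal/mol.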